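`COc1ccccc1[C:3](=[CH2:1])[CH2:7][S@+:5](C)[CH2-:8]`

How much does the barrier of one saddle point differ from level to level?

Let us begin with the ring where the bonds change: C1, C3, C7, S5 and C8 are the five reacting atoms that form a ring at the saddle point of the step `COc1ccccc1[C:3](=[CH2:1])[CH2:7][S@+:5](C)[CH2-:8]>>COc1ccccc1[C:3]([CH2:1][CH2:8][S:5]C)=[CH2:7]`. As drawn, from left to right, this step is a [2,3]-sigmatropic rearrangement of an allylic sulfonium or ammonium ylide.

Read the reactant with me. S5 carries the positive charge and a methyl group, and C8, bonded to it, carries the negative charge. C7 joins S5 to C3, and C3 holds the aromatic ring with its methoxy group and a double bond to C1. In the product, C1-C8 is a new bond and C7-S5 is lost. C3-C7 rises to a double bond, and C1-C3 drops to a single bond. S5 ends up as a neutral sulfur with its methyl group, still attached to C8.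

The saddle point and the minima on both sides were optimised at B3LYP-D3(BJ)/def2-SVP. Every other level is a single point on those geometries. Two questions stay open. What does going to each other level do to the barrier? And how high is the barrier at each of them?

Unless something else is named, barriers are counted from the reactant at its lowest located minimum and given in electronic energy, in the gas phase, at B3LYP-D3(BJ)/def2-SVP.

Take the change of basis set alone to begin with: in electronic energy in the gas phase, the change from B3LYP-D3(BJ)/def2-SVP to B3LYP-D3(BJ)/def2-TZVP//B3LYP-D3(BJ)/def2-SVP raises the barrier, counted from the reactant at its lowest located minimum, by 1.5 kcal/mol. Now for the second of the other levels: in electronic energy in the gas phase, the change from B3LYP-D3(BJ)/def2-SVP to B3LYP/6-31G(d)//B3LYP-D3(BJ)/def2-SVP moves the barrier, counted from the reactant at its lowest located minimum, by 0.7 kcal/mol: the two values count as about the same. The third level brings in another functional: in electronic energy in the gas phase, the change from B3LYP-D3(BJ)/def2-SVP to ωB97X-D/6-311+G(d,p)//B3LYP-D3(BJ)/def2-SVP raises the barrier, counted from the reactant at its lowest located minimum, by 3.8 kcal/mol.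

Now the barriers themselves, level by level. The geometry's own level gives a barrier that comes to 2.7 kcal/mol in electronic energy above the reactant at its lowest located minimum at B3LYP-D3(BJ)/def2-SVP in the gas phase. With the basis set changed, the step has a barrier that comes to 4.2 kcal/mol in electronic energy above the reactant at its lowest located minimum at B3LYP-D3(BJ)/def2-TZVP//B3LYP-D3(BJ)/def2-SVP in the gas phase. The second of the other levels carries a barrier that comes to 3.4 kcal/mol in electronic energy above the reactant at its lowest located minimum at B3LYP/6-31G(d)//B3LYP-D3(BJ)/def2-SVP in the gas phase. The third carries a barrier that comes to 6.5 kcal/mol in electronic energy above the reactant at its lowest located minimum at ωB97X-D/6-311+G(d,p)//B3LYP-D3(BJ)/def2-SVP in the gas phase.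

What about the whole step, from reactant to product? The geometry's own level gives a reaction energy of -54.9 kcal/mol in electronic energy between the reactant and the product, each at its lowest located minimum at B3LYP-D3(BJ)/def2-SVP in the gas phase. With the basis set changed, the step has a reaction energy of -48.7 kcal/mol in electronic energy between the reactant and the product, each at its lowest located minimum at B3LYP-D3(BJ)/def2-TZVP//B3LYP-D3(BJ)/def2-SVP in the gas phase. The second of the other levels carries a reaction energy of -58.4 kcal/mol in electronic energy between the reactant and the product, each at its lowest located minimum at B3LYP/6-31G(d)//B3LYP-D3(BJ)/def2-SVP in the gas phase. The third carries a reaction energy of -58.4 kcal/mol in electronic energy between the reactant and the product, each at its lowest located minimum at ωB97X-D/6-311+G(d,p)//B3LYP-D3(BJ)/def2-SVP in the gas phase.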